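Exam question: follow the step `CC[C:4]#[N+:7][O-:5].C[C:9]#[C:2]CO>>CC[c:4]1[n:7][o:5][c:2](CO)[c:9]1C` from its reactant end to its product end, and state what the calculation gives along the way.

The reacting atoms form a ring of five atoms, which runs C4, N7, O5, C2, C9 and back to C4. Three of them come from `CC[C:4]#[N+:7][O-:5]`: C4 carries the ethyl group and a triple bond to N7, N7 bears the positive formal charge, and O5, bonded to N7, bears the negative one. The other two come from `C[C:9]#[C:2]CO`: C9 carries the methyl group, C2 carries the hydroxymethyl group, and a triple bond joins C9 to C2. The ethyl, methyl and hydroxymethyl groups all stand outside these five atoms. Two bonds form, C4-C9 and O5-C2, and they close the ring. Each of them joins an atom of one partner to an atom of the other. C4-N7, N7-O5 and C9-C2 are already bonds on the left of the arrow and stand in the ring on the right, where `CC[c:4]1[n:7][o:5][c:2](CO)[c:9]1C` has the ethyl group on C4, the methyl group on C9 and the hydroxymethyl group on C2.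

As drawn, from left to right, this step is a 1,3-dipolar cycloaddition of a nitrile oxide to an alkyne.

Two conventions apply to the account of the path. For the energies, unless something else is named, an energy here is an electronic energy at B3LYP-D3(BJ)/def2-SVP in the gas phase and a barrier is counted from the complex of the two partners. For the bonds, by bond order is meant the Wiberg bond order in the IAO basis, by charge the IAO charge.

The atom pairs to watch are C4 with C9 and O5 with C2, the ends of the two bonds that form. 3% of the way along the stretch of the path in which the bonds change, the electronic energy at B3LYP-D3(BJ)/def2-SVP in the gas phase lies 13.5 kcal/mol above the complex of the two partners; C4-C9 measures 2.48 Å (bond order 0.08), O5-C2 measures 2.61 Å (0.06).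

Where does the transition state lie on this stretch? The transition state lies at 23% of the stretch of the path in which the bonds change.

Is that transition state early or late? Early or late is judged here by the bond orders: on average the two forming bonds have come 20% of their way at the transition state (early under 40%, late over 60%), which makes it early; the place on the way, in per cent of the stretch, is a second measure.

How high is the barrier that the two partners have to pass? The calculation gives a barrier of 18.1 kcal/mol at B3LYP-D3(BJ)/def2-SVP in the gas phase, in electronic energy, above the complex of the two partners. Beside it stands a barrier of 21.0 kcal/mol at ωB97M-V/def2-TZVP//B3LYP-D3(BJ)/def2-SVP in the gas phase, in electronic energy, above the complex of the two partners.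

The path runs in one stage.

The two bonds to read once more are C4-C9 and O5-C2. 24% of the way along the stretch of the path in which the bonds change, the electronic energy at B3LYP-D3(BJ)/def2-SVP in the gas phase lies 18.1 kcal/mol above the complex of the two partners; C4-C9 measures 2.18 Å (bond order 0.30), O5-C2 measures 2.42 Å (0.19).

The point at 24% of that stretch is not the path's end: its energy stands 88.4 kcal/mol above the minimum at the product end of the path. For the step as a whole, the calculation has a reaction energy of -70.3 kcal/mol at B3LYP-D3(BJ)/def2-SVP in the gas phase, in electronic energy, between the minima at the two ends of the path.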